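Start with the groups on and next to the reacting atoms, and read them off the reaction as drawn: `O=[C:9]=[CH:7]Br.CC(C)(C)[CH:2]=[O:4]>>CC(C)(C)[C@@H:2]1[C@H:7](Br)[C:9](=O)[O:4]1`. As drawn, from left to right, this step is a [2+2] cycloaddition of a ketene with a carbonyl compound to a beta-lactone.

What sits on C7 in the ketene? One bromine and one hydrogen, and C7 is doubly bonded to C9. And C9? It carries neither hydrogen nor halogen: it has its double bond to C7 and a second double bond to its own oxygen, an oxygen that forms no new bond in this step. Now turn to the aldehyde, `CC(C)(C)[CH:2]=[O:4]`. You see that C2 holds one hydrogen and a tert-butyl group, whose quaternary carbon stands right next to the reacting atom, and that C2 is doubly bonded to O4. O4 bears nothing else.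

Which bonds change? Two bonds form. The new bond C7-C2 joins the bromine-bearing carbon of the ketene to the carbonyl carbon of the aldehyde, and the new bond C9-O4 joins the central ketene carbon to the aldehyde oxygen. Notice the pairing: carbon meets carbon at one end, carbon meets oxygen at the other. C7-C9 drops to a single bond, and C2-O4 drops to a single bond.

What is new in the product, `CC(C)(C)[C@H:2]1[O:4][C:9](=O)[C@H:7]1Br`? A four-membered ring of three carbons and one oxygen. In it, C9 keeps its outer oxygen as a carbonyl group, C7 bears bromine and hydrogen, and C2 bears the tert-butyl group and hydrogen, with C2 and C7 each drawn with a defined configuration.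

Gas phase, electronic energies, barriers from the separated molecules; the geometries come from B3LYP-D3(BJ)/def2-SVP. This step's barrier reads 27.4 kcal/mol at B3LYP/def2-SVP and 20.6 kcal/mol at B3LYP-D3(BJ)/def2-SVP, a move by -6.8 kcal/mol. Its class, 357 steps computed alike, has a median of -5.8 kcal/mol for that change, with eight of ten from -7.6 kcal/mol to -4.4 kcal/mol: this step lies inside that span. A next step of this class computed alike: its barrier at B3LYP/def2-SVP plus the class's median, give or take 1.8 kcal/mol, is what to expect at B3LYP-D3(BJ)/def2-SVP: it held in eight of ten or more of these steps. This step's own sum, 21.6 kcal/mol, misses its barrier at B3LYP-D3(BJ)/def2-SVP by 1.0 kcal/mol: within the allowance.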